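Let us write the step on the board: `c1c(-c2ncc3[nH]c(n([C@H:6](c4ncc(cn4)F)C)c3n2)=O)n2c(ccc(F)c2)n1.c1cc2C([N:5](C(=O)c2cc1)[O:3])=O>>O=c1[nH]c2c(n1[C:6](C)c1ncc(F)cn1)nc(nc2)-c1n2cc(F)ccc2nc1.C1(=O)[N:5]([OH:3])C(=O)c2ccccc12`.

The forecaster thought of the phthalimide oxyl as an electrophilic oxygen-centred radical that would take H6 from the tertiary carbon C6. The forecaster was shown the drawings, the changing bonds, the method and what was asked, and no number. It reasoned that the new carbon radical should delocalise into the fluoropyrimidine ring and gain some help from the nitrogen lone pair of the cyclic urea, though that lone pair would be tied up with the carbonyl group. The forecaster expected the C6-H6 bond to be clearly weaker than an ordinary tertiary one. It judged the step to be close to thermoneutral.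

The forecaster reasoned that two things should push the barrier up. The electron-poor fluoropyrimidine and the acylated nitrogen should make H6 less hydridic, and that should give a polar mismatch with the electrophilic oxyl. The radical centre would also have to flatten and align with the ring, and the forecaster expected this conjugation to be only partly developed at the saddle point. The forecaster assumed that the partners would attract each other before reaction, and that part of this stabilisation would be lost at the saddle point. The forecaster inferred a figure for the barrier from these points.

The forecaster reasoned that a step so close to thermoneutral should have a transition state close to central, with H6 roughly between C6 and O3. It expected each of the two bonds to be stretched relative to its normal length. It expected H6-O3 to be the shorter of the pair because oxygen-hydrogen bonds should be intrinsically shorter.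

Now we turn to the calculation. Read left to right, the step is a hydrogen atom transfer to the phthalimide N-oxyl radical. For everything from here on, energies are gas-phase electronic energy, measured from the complex of the two partners. The source of the energies and coordinates is OrbMol v2, which is a neural network potential. The potential was built to copy ωB97M-V with def2-TZVPD. The electronic energies were corrected by a small network trained on related steps at the potential's target DFT level.

How high is the climb? The calculation finds a barrier of 25.1 kcal/mol. The blind forecast of 14.0 kcal/mol for the barrier proved 11.1 kcal/mol too low. Just one starting arrangement and conformer of the partners was followed.

Let us look at the geometry, beginning with the nitrogen N5 that carries the reacting oxygen. The bond between them shows N5-O3 of length 1.25 Å at the path's start, then N5-O3 measuring 1.32 Å in the transition state, and then N5-O3 measuring 1.36 Å at the product end.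

Now the carbon side of the moving hydrogen. Here we have a C6-H6 distance of 1.09 Å at the path's start, and beside it we write C6-H6 measuring 1.32 Å at the transition state. The guess of 1.30 Å for C6-H6 turned out 0.02 Å too short.

That leaves the oxygen side. The optimised product has H6-O3 measuring 0.99 Å at the product end of the path, and the saddle point has H6-O3 at 1.23 Å at the transition state. The guess of 1.21 Å for H6-O3 came out 0.02 Å too short. Zero-point energy is not part of the electronic energies, while a hydrogen moves in this step. The drawing leaves out a hydrogen bond from the former H6 to a ring nitrogen (two bonds from C6), present at the end.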